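`FC(F)(F)/[CH:5]=[CH:6]/[CH:4]=[CH2:1].NC(=O)[CH:7]=[CH2:8]`

Both dienes are a chain of four carbons, C1, C4, C6 and C5, with a methylene end at C1 and one group on C5. In `[CH2:1]=[CH:4]/[CH:6]=[CH:5]/C(F)(F)F` that group is trifluoromethyl; in `[CH2:1]=[CH:4]/[CH:6]=[CH:5]/SC` it is methylthio, joined through sulfur. The second reactant in both reactions is `[CH2:8]=[CH:7]C(N)=O`, whose amide group stands on C7 and whose methylene end is C8. Two bonds form, C1-C8 and C5-C7, and a ring of six atoms closes in the product. The one change sits directly on an atom that gains a bond: C5 is the carbon that joins C7.

What should the group on C5 do to the barrier? The forecaster reasoned that the sulfur lone pair would push density into the diene. It expected a better donor toward the amide-bearing partner and a transition state eased by charge transfer. The trifluoromethyl group was expected to deplete the diene and make it a poorer donor. The forecaster concluded that the methylthio member would have the lower barrier by a clear margin.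

What follows is electronic energy at ωB97M-V/def2-TZVP on geometries from B3LYP-D3(BJ)/def2-SVP in the gas phase wherever nothing else is named, with each barrier counted from the separated molecules. As to the direction of the effect, the blind forecast that the methylthio member would have the lower barrier holds: the barrier in electronic energy above the separated molecules at ωB97M-V/def2-TZVP//B3LYP-D3(BJ)/def2-SVP in the gas phase for the methylthio member, 14.1 kcal/mol, is lower than that for the trifluoromethyl member, 15.7 kcal/mol. The blind forecast of 5.0 kcal/mol for the gap by which the methylthio member would lie below the other, both barriers taken in electronic energy above the separated molecules at ωB97M-V/def2-TZVP//B3LYP-D3(BJ)/def2-SVP in the gas phase, came out 3.4 kcal/mol too large. Read from one member to the other, the barrier in electronic energy above the separated molecules at ωB97M-V/def2-TZVP//B3LYP-D3(BJ)/def2-SVP in the gas phase of the methylthio member lies 1.6 kcal/mol below that of the trifluoromethyl member. With the method of the geometries, the barrier in electronic energy above the separated molecules at B3LYP-D3(BJ)/def2-SVP in the gas phase for the trifluoromethyl member, 7.4 kcal/mol, is higher than that for the methylthio member, 6.2 kcal/mol.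

What do the two transition states look like? The group stands on C5. The bond to ask about next is C5-C7, the new bond at that very carbon. C5-C7 at the transition state of the methylthio member, 2.51 Å, is longer than that bond at the transition state of the trifluoromethyl member, 2.42 Å. At the opposite end of the diene, C1 meets C8. There, C1-C8 at the transition state of the methylthio member, 2.04 Å, is shorter than that bond at the transition state of the trifluoromethyl member, 2.10 Å.

How far have the forming bonds come? Bond orders are Wiberg bond orders in the IAO basis, at B3LYP-D3(BJ)/def2-SVP. The mean share of their change in bond order that the two forming bonds have made at the transition state of the trifluoromethyl member, 36%, and that at the transition state of the methylthio member, 36%, are about the same. Taking the methylthio member alone, at the transition state of the methylthio member, C1-C8 is further along than C5-C7.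

How evenly do the two bonds change? The synchronicity at the transition state of the methylthio member, 0.67, is smaller than that at the transition state of the trifluoromethyl member, 0.78. As for the place of the saddle point on the path, the transition state is early in both members.

Where does the step end? The products are `NC(=O)[C@@H]1CCC=C[C@@H]1C(F)(F)F` and `CS[C@@H]1C=CCC[C@@H]1C(N)=O`. The reaction energy in electronic energy between the separate, relaxed molecules of the two sides at ωB97M-V/def2-TZVP//B3LYP-D3(BJ)/def2-SVP in the gas phase for the trifluoromethyl member, -45.7 kcal/mol, and that for the methylthio member, -45.9 kcal/mol, are about the same.

Does the C5-C7 distance at the transition state go along with the barrier in this pair?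

In this pair the lower barrier in electronic energy above the separated molecules at ωB97M-V/def2-TZVP//B3LYP-D3(BJ)/def2-SVP in the gas phase goes with the longer C5-C7 distance at the transition state.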